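Step to keep in my notes: `c1cc(ccc1-n1cnnc1)/[CH:5]=[CH:2]/[C:8](C=C(SC)SC)=O.[S-:6]CCO>>CSC(=C/[C:8]([O-])=[CH:2]\[C@H:5](c1ccc(-n2cnnc2)cc1)[S:6]CCO)SC`.

The forecaster thought of a single anionic addition: S6 should attack C5, and the charge should move through C2 onto the oxygen on C8. In kind, the step is a conjugate addition of a thiolate to an unsaturated carbonyl compound. The forecaster was shown the drawings, the bonds that change, the method and what was asked, but no number.

It reasoned that a thiolate in the gas phase would be a strong, soft nucleophile and the enone a good acceptor, so the intrinsic barrier should be small. The forecaster expected several features to raise it. The two sulfur atoms of the ketene dithioacetal unit should feed electron density toward C8 and its oxygen, and that should make the enone less electrophilic. Attack at C5 should also sacrifice styryl conjugation. The charged sulfur should enjoy contacts with its own hydroxyl group and the substrate's hydrogens in the reactants, and part of these should be lost at the saddle point. In the other direction the forecaster expected the para triazolyl-substituted ring to be mildly withdrawing and the enolate to be extended and well delocalised. For C5-S6 the forecaster expected a long forming bond at the saddle point, since anionic additions of this type should have one.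

Reading the drawing itself: in the product C5-S6 is a new bond, C2-C5 and the carbonyl bond at C8 become single bonds, and C8-C2 becomes a double bond, with the negative charge drawn on the oxygen of C8.

Now the calculation. Both geometries and energies come from the neural network potential OrbMol v2. The potential approximates ωB97M-V with def2-TZVPD. Energies and geometries both carry a correction from a small network taught on related steps at the potential's target DFT level. A note for later reading: the measure is gas-phase electronic energy, from the complex of the two partners.

The climb for this step comes out as an activation barrier of 6.1 kcal/mol. The blind forecast of 8.0 kcal/mol for the barrier lay 1.9 kcal/mol too high. Next comes a reaction energy of 3.4 kcal/mol from one end of the path to the other. The start is one located arrangement of the partners, in one conformer, which need not be the lowest.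

On to the bonds: GFN2-xTB supplied both the charges and the Wiberg bond orders. The calculation finds C5-S6 with a bond order of 0.41 in the transition state, C2-C5 with a bond order of 1.41 and C8-C2 with a bond order of 1.25. As for the two partners, the substrate has taken up electron density at the saddle point, and the hydroxyethanethiolate has given up electron density at the transition state.

Last, the forming bond in ångström. The optimised structures have a C5-S6 separation of 1.92 Å in the path's last minimum and C5-S6 at 2.33 Å at the saddle. The guess of 2.45 Å for C5-S6 lay 0.12 Å too long. Not drawn is a hydrogen bond at all three points, from a hydroxyl hydrogen to S6. One barrier of the step, forward or back, is near the error of the method. The saddle point lies below the separated partners.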